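`CO[C:7]1=[C:8](O[Si](C)(C)C)[CH2:6][C:5](=O)[O:3][CH2:4]1>>CO[C:7]([C:8](O[Si](C)(C)C)=[CH2:6])=[CH2:4].O=[C:5]=[O:3]`

`CO[C:7]1=[C:8](C2CCC2)[CH2:6][C:5](=O)[O:3][CH2:4]1>>CO[C:7]([C:8](C1CCC1)=[CH2:6])=[CH2:4].O=[C:5]=[O:3]`

Each of the two reactions drawn here, read from left to right, is a retro-hetero-Diels-Alder loss of carbon dioxide from a 3,6-dihydro-2-pyranone to a diene.

Common to the trimethylsiloxy member and the cyclobutyl member is a dihydropyranone ring of six atoms, five carbons and one oxygen. In this ring, C7 carries a methoxy group and is double-bonded to C8. C8 is bonded to the methylene carbon C6, C6 to the carbonyl carbon C5, C5 to the ring oxygen O3, O3 to the methylene carbon C4, and C4 to C7. Two bonds break in both reactions, C6-C5 and C4-O3, and no two atoms that were apart become bonded. C6-C8 rises to a double bond, C7-C4 rises to a double bond and O3-C5 rises to a double bond, while C8-C7 drops to a single bond. The one group that differs stands on C8: a trimethylsiloxy group, attached through its oxygen, in the trimethylsiloxy member, and a cyclobutyl ring, attached through one of its carbons, in the cyclobutyl member. C8 is next to C6, one end of the breaking C6-C5 bond, and two bonds from C4, one end of the breaking C4-O3 bond. Each reaction gives carbon dioxide, built from C5, O3 and the carbonyl oxygen, and an open-chain diene with methylene ends at C4 and C6. The diene keeps the methoxy group on C7 and the varied group on C8.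

The barriers are told at B3LYP-D3(BJ)/def2-SVP, in the gas phase, all of them; no lower barrier is named where the two lie within 1.0 kcal/mol; the geometries come from B3LYP-D3(BJ)/def2-SVP for both kinds of energy, the harmonic frequencies from the same level; both members' barriers are counted from the reactant at its lowest located minimum; zero-point-corrected means that the zero-point energy of the harmonic vibrations is added to the electronic energy. For the trimethylsiloxy member the barrier in electronic energy is 30.8 kcal/mol, for the cyclobutyl member it is 36.7 kcal/mol: the trimethylsiloxy member has the lower one, by 5.9 kcal/mol. In the zero-point-corrected energy, the trimethylsiloxy member has a barrier of 28.9 kcal/mol and the cyclobutyl member one of 34.7 kcal/mol, a gap of 5.8 kcal/mol with the trimethylsiloxy member as the lower. With the change of the kind of energy the trimethylsiloxy member's barrier moves by -1.9 kcal/mol and the cyclobutyl member's by -2.0 kcal/mol; the gap, the cyclobutyl member's barrier less the trimethylsiloxy member's, goes from +5.9 kcal/mol to +5.8 kcal/mol: a move of 0.1 kcal/mol. Taking the counted pairs of the class together, 387 pairs of 306 reactions, a single barrier moves by a median of 2.5 kcal/mol, the gap of a pair by a median of 0.1 kcal/mol, signs left aside; eight of ten gaps keep within 0.4 kcal/mol; among the 267 pairs with a called gap in electronic energy the order is the same in the zero-point-corrected energy for 257, the other way round for none and too close to call for 10; the count holds this pair too. With a further pair of the class in view, the gap in electronic energy carries over to the zero-point-corrected energy as it is, within 0.4 kcal/mol in eight cases of ten; a barrier by itself moves by 2.5 kcal/mol in the median, at least twice as far as a gap (0.1 kcal/mol); these numbers leave aside how near the harmonic treatment comes to the truth. This pair's own move of the gap, 0.1 kcal/mol, lies within the 0.4 kcal/mol of eight in ten; and the order stands: the lower barrier is the trimethylsiloxy member's in electronic energy and in the zero-point-corrected energy.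

How often such an estimate holds was counted on some computed cases of the class; for further cases it may hold less often.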